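How high is the barrier of the step `FC(F)(F)c1c[n:3][c:2]([N:5]=[N+:6]=[N-:4])s1>>FC(F)(F)c1c[n:3]2[n:4][n:6][n:5][c:2]2s1`, and which number may carry that name?

The azide group hangs on C2 through N5, and C2 sits between the ring nitrogen N3 and the ring sulfur. The trifluoromethyl group stands on the ring carbon at the far side of the sulfur. N4 is the free end of the azide. The drawn product carries a second five-membered ring, of four nitrogens and one carbon, fused to the first. The new bond N3-N4 forms, and no bond breaks as drawn. As drawn, from left to right, this step is an azide-tetrazole ring closure.

From the structures one would expect the bending of the linear azide to be the chief cost of the climb. The trifluoromethyl group should draw density from the ring and make the lone pair on N3 less available, and the forecaster expected that to raise the barrier. The forecaster reasoned that the new sigma bond would favour the closed form, and that the fused ring would work against it. It expected the step to run downhill.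

The answer needs a convention. Energies are given in electronic energy at ωB97M-V/def2-TZVP//B3LYP-D3(BJ)/def2-SVP in the gas phase, unless something else is named, and a barrier is counted from the reactant at its lowest located minimum. For this closure the calculation gives a barrier in electronic energy above the reactant at its lowest located minimum at ωB97M-V/def2-TZVP//B3LYP-D3(BJ)/def2-SVP in the gas phase that comes to 23.0 kcal/mol. The blind forecast of 22.0 kcal/mol for the barrier in electronic energy above the reactant at its lowest located minimum at ωB97M-V/def2-TZVP//B3LYP-D3(BJ)/def2-SVP in the gas phase came out 1.0 kcal/mol too low, which counts as a hit.

That figure is bare electronic energy, and other kinds of energy can be built on the same saddle point. Zero-point energy comes first, with a barrier in electronic energy with zero-point energy above the reactant at its lowest located minimum at ωB97M-V/def2-TZVP//B3LYP-D3(BJ)/def2-SVP in the gas phase that comes to 22.5 kcal/mol. Enthalpy comes next, with a barrier in enthalpy above the reactant at its lowest located minimum at ωB97M-V/def2-TZVP//B3LYP-D3(BJ)/def2-SVP in the gas phase that comes to 21.8 kcal/mol.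

The free energy of activation is the free energy of the saddle point minus that of the reactant, the quantity that a rate equation takes up. The harmonic treatment yields a barrier in free energy (harmonic, 1 atm) above the reactant at its lowest located minimum at ωB97M-V/def2-TZVP//B3LYP-D3(BJ)/def2-SVP in the gas phase that comes to 23.4 kcal/mol. Treating the low modes after Grimme yields a barrier in free energy (low modes after Grimme, 1 atm) above the reactant at its lowest located minimum at ωB97M-V/def2-TZVP//B3LYP-D3(BJ)/def2-SVP in the gas phase that comes to 23.2 kcal/mol. The other standard state brings a barrier in free energy (harmonic, 1 M) above the reactant at its lowest located minimum at ωB97M-V/def2-TZVP//B3LYP-D3(BJ)/def2-SVP in the gas phase that comes to 23.4 kcal/mol. With the low modes treated after Grimme, that standard state brings a barrier in free energy (low modes after Grimme, 1 M) above the reactant at its lowest located minimum at ωB97M-V/def2-TZVP//B3LYP-D3(BJ)/def2-SVP in the gas phase that comes to 23.2 kcal/mol.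

The same geometries can also be taken to other levels. On the geometries optimised at B3LYP-D3(BJ)/def2-SVP, the saddle point's and those of the minima on both sides, the barrier in electronic energy above the reactant at its lowest located minimum in the gas phase comes to 25.1 kcal/mol at B3LYP-D3(BJ)/def2-SVP, 26.2 kcal/mol at M06-2X/6-311+G(d,p), 25.3 kcal/mol at PBE0-D3(BJ)/def2-SVP and 23.0 kcal/mol at ωB97M-V/def2-TZVP. Measured against the level of the geometries, in electronic energy in the gas phase, the change from B3LYP-D3(BJ)/def2-SVP to M06-2X/6-311+G(d,p)//B3LYP-D3(BJ)/def2-SVP raises the barrier, counted from the reactant at its lowest located minimum, by 1.1 kcal/mol. In electronic energy in the gas phase, the change from B3LYP-D3(BJ)/def2-SVP to PBE0-D3(BJ)/def2-SVP//B3LYP-D3(BJ)/def2-SVP moves the barrier, counted from the reactant at its lowest located minimum, by 0.2 kcal/mol, which counts as about the same.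

What remains is where the step leads. The path ends with a reaction energy of 1.8 kcal/mol in electronic energy between the minima at the two ends of the path at ωB97M-V/def2-TZVP//B3LYP-D3(BJ)/def2-SVP in the gas phase. The relaxed molecules show a reaction energy of 1.8 kcal/mol in electronic energy between the separate, relaxed molecules of the two sides at ωB97M-V/def2-TZVP//B3LYP-D3(BJ)/def2-SVP in the gas phase. The level of the geometries has a reaction energy of 8.6 kcal/mol in electronic energy between the minima at the two ends of the path at B3LYP-D3(BJ)/def2-SVP in the gas phase. The blind forecast of -3.0 kcal/mol for the reaction energy in electronic energy between the separate, relaxed molecules of the two sides at ωB97M-V/def2-TZVP//B3LYP-D3(BJ)/def2-SVP in the gas phase came out 4.8 kcal/mol too low.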